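`O=[C:1]1[CH2:7][CH2:6][N:3]1c1ccc(F)cc1`

On the left of the drawing, a carbonyl oxygen stands on C1, a para-fluorophenyl group stands on N3, and C6 and C7 are methylene carbons with two hydrogens each: `O=[C:1]1[CH2:7][CH2:6][N:3]1c1ccc(F)cc1>>O=[C:1]=[N:3]c1ccc(F)cc1.[CH2:7]=[CH2:6]`.

As drawn, from left to right, this step is a [2+2] cycloreversion of a beta-lactam to an alkene and an isocyanate.

The reactant `O=[C:1]1[CH2:7][CH2:6][N:3]1c1ccc(F)cc1` is one molecule, and its lactam ring holds four atoms: three carbons and a nitrogen. Two bonds of that ring break: C7-C1, between the carbonyl carbon and a methylene carbon, and C6-N3, between the other methylene carbon and the nitrogen. These two bonds share no atom. The other two bonds of the ring are the ones whose drawn order changes. C7-C6 rises to a double bond, and N3-C1 rises to a double bond. No bond joins two atoms that were unbonded on the left. The right side of the drawing holds two molecules, and the two broken bonds divide the reactant's atoms into two sets. C6 and C7 with their four hydrogens make up ethene, `C=C`. C1, its oxygen, N3 and the para-fluorophenyl group make up the isocyanate `O=[C:1]=[N:3]c1ccc(F)cc1`. In that isocyanate, C1 has a double bond to its oxygen and another to N3.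

The class is one in which one molecule becomes two; the geometries, the harmonic frequencies and the energies all come from one level, B3LYP-D3(BJ)/def2-SVP in the gas phase; for both reaction energies the reactant side's energy is taken off the product side's: a difference between the separate, relaxed molecules of the two sides; free energies are for ideal gases at 298.15 K, each species at 1 atm. This step has an electronic reaction energy of 20.8 kcal/mol; in free energy it stands at 4.5 kcal/mol: a correction of -16.3 kcal/mol. The entropy term alone comes to -13.2 kcal/mol: two molecules move and turn freely where one did, and what was vibration is now free motion; zero-point energy and thermal enthalpy make up the other -3.1 kcal/mol of the correction. Over all 8,144 computed steps in which one molecule becomes two, whatever their class, none larger than 24 non-hydrogen atoms, the median correction is -15.1 kcal/mol, four in five from -17.1 kcal/mol to -13.3 kcal/mol; where no class is known, take 15.1 kcal/mol off the electronic reaction energy and keep a margin of 2.0 kcal/mol. That margin comes from the steps counted, most of which lose a small molecule, and does not hold for every class: many steps that split a molecule take off about 18 kcal/mol. -16.8 kcal/mol is the median correction of 46 counted steps of this one class; four in five of them lie from -17.9 kcal/mol to -16.2 kcal/mol; this step's own correction lies inside that range. The class's rule gives a further step's reaction energy in free energy as its electronic reaction energy less 16.8 kcal/mol, give or take 1.1 kcal/mol, as far as that range reaches from the median; the margins told here describe the correction's spread, not the reaction energy's accuracy. Here the rule by the count of molecules yields 5.7 kcal/mol and the calculation 4.5 kcal/mol: a gap of 1.2 kcal/mol, inside that rule's margin of 2.0 kcal/mol. Worked with the class's median, 20.8 kcal/mol less 16.8 kcal/mol comes to 4.0 kcal/mol, 0.5 kcal/mol from the computed 4.5 kcal/mol, inside the class's margin of 1.1 kcal/mol; of the two the class's rule lands nearer.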